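Student: How does `CC(O)N1N(C)C1(C)C` give up a molecule of hydrogen in a single step, and how high is the barrier for that?

Let us read the drawn structures before anything else. The labelled reaction is `CN1N([CH:3](C)[OH:6])C1(C)C>>CN1N([C:3](C)=[O:6])C1(C)C.[H][H]`. C3 carries four different things: a methyl group, the hydrogen H3, the hydroxyl oxygen O6, and one nitrogen of a three-membered ring. That ring holds two nitrogens and one carbon; the other nitrogen bears a methyl group, and the ring carbon bears two methyl groups. O6 carries H6. In the products the ring and all its methyl groups stand unchanged, C3 has a double bond to O6, and the two hydrogens appear as a molecule of their own.

Three bonds are redrawn between the two sides. C3-H3 breaks. O6-H6 breaks. H6-H3 forms. In addition C3-O6 rises to a double bond. The atoms C3, H3, H6 and O6 are the ones that react, and at the saddle point they form a ring of four atoms.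

What would one think from the structures alone? A forecaster who saw no number pictured H3 leaving carbon like a hydride and H6 leaving oxygen like a proton. The forecaster reasoned that a four-centre loss of hydrogen from an alcohol should be costly, since two strong bonds would be heavily stretched while the new one was only partly made. It thought that the lone pair of the neighbouring nitrogen could give some help to the developing carbonyl, but it reasoned that the three-membered ring would weaken that help. The forecaster expected the two hydrogens to stand at a bonding distance, though longer than in the hydrogen molecule itself. It also expected the bond from oxygen to hydrogen to be clearly stretched. The forecaster argued that the proton should leave oxygen readily, so that this break would be further advanced than the making of the new bond.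

Now the saddle point itself. The calculation gives 1.06 Å for H6-H3 and 1.65 Å for C3-H3 and 1.27 Å for O6-H6 at the transition state. On the distance between the two hydrogens: the forecast of 1.02 Å for H6-H3 is 0.04 Å shorter than the calculated value and counts as a hit. On the bond from oxygen: the forecast of 1.32 Å for O6-H6 is 0.05 Å longer than the calculated value and counts as a hit.

Lengths alone do not tell how far each bond has changed, and for that we turn to bond orders; the bond orders are of Wiberg's kind, in the IAO basis and the charges are IAO charges, at B3LYP-D3(BJ)/def2-SVP on the data set's geometries. On the new bond, H6-H3 has made 32% of its change in bond order at the transition state. On the two breaking bonds, C3-H3 has made 68% of its change in bond order, and O6-H6 has made 63% of its change in bond order. Comparing those two, at the transition state, C3-H3 and O6-H6 are about equally far along. On the oxygen-hydrogen break against the hydrogen-hydrogen bond: the blind forecast that O6-H6 would be further along than H6-H3 at the transition state holds: at the transition state, H6-H3 is less advanced than O6-H6. Averaged over the bonds, the three forming and breaking bonds have made 54% of their change in bond order on average at the transition state, and the transition state is central.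

How are the two hydrogens polarised where they meet? The calculation puts -0.23 e on H3 at the transition state and 0.30 e on H6.

Only now do we come to your second question, the energies. A word on conventions: what follows is electronic energy at B3LYP-D3/TZVP in the gas phase wherever nothing else is named, with each barrier counted from the reactant as the data set optimised it on its own. Bond orders and charges are ours, at B3LYP-D3(BJ)/def2-SVP on the geometries of the RGD1 data set; the energies are that set's own, at B3LYP-D3/TZVP; the set assigned the saddle point to this reaction with a trained classifier, and it reports no path followed from it at a DFT level. For the forward step the calculation gives a barrier of 82.5 kcal/mol in electronic energy at B3LYP-D3/TZVP in the gas phase (above the reactant as the data set optimised it on its own). On this barrier: the blind forecast of 80.0 kcal/mol for the barrier in electronic energy at B3LYP-D3/TZVP in the gas phase (above the reactant as the data set optimised it on its own) lies 2.5 kcal/mol under the calculated value. Setting the two sides against each other, the calculation finds a reaction energy in electronic energy at B3LYP-D3/TZVP in the gas phase (between the molecules of the two sides, each as the data set optimised it on its own) that comes to 12.1 kcal/mol. For the way back, hydrogen adding to the carbonyl group, it gives a 70.4 kcal/mol reverse barrier in electronic energy at B3LYP-D3/TZVP in the gas phase (above the separate products, each as the data set optimised it on its own).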